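`CC(C)[C:4](=[S:3])[O:8][c:2]1ccccc1`

Let me start with what the drawing gives me. C4 is the central carbon. It carries an isopropyl group, a double bond to S3 and a single bond to O8. S3 has C4 as its one neighbour. O8 has a second neighbour, C2, and C2 is a carbon of a phenyl ring. The ring has six carbons and bears no further substituent. So on the left, oxygen is the bridge and sulfur is the terminal atom.

Here is the step as drawn: `CC(C)[C:4](=[S:3])[O:8][c:2]1ccccc1>>CC(C)[C:4]([S:3][c:2]1ccccc1)=[O:8]`.

As drawn, from left to right, this step is a 1,3 shift of an aryl group from oxygen to sulfur in O-aryl thiono compounds.

Now I read the right-hand side. C2 sits on S3. O8 sits on C4 alone, with a double bond. The two heteroatoms have traded roles: sulfur is the bridge and oxygen is the terminal atom. I commit to that reading. C2-S3 forms and C2-O8 breaks. In the same step, O8-C4 rises to a double bond and C4-S3 drops to a single bond. The isopropyl group is on C4 on both sides, and the phenyl ring stays whole as drawn. S3 and O8 are both attached to C4, so C2 travels between two atoms that share a neighbour.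

That is all the drawing tells me, so I fix the terms for the numbers now. The level is B3LYP-D3(BJ)/def2-SVP in the gas phase, the energies are given in electronic energy and a barrier is counted from the minimum at the reactant end of the path, unless something else is named. Charges are IAO charges and bond orders are Wiberg bond orders in the IAO basis.

I take C2 and its distances to S3 and O8. The point at 2% of the stretch of the path in which the bonds change has an electronic energy at B3LYP-D3(BJ)/def2-SVP in the gas phase of 16.3 kcal/mol above the minimum at the reactant end of the path, with 2.59 Å for C2-S3 (bond order 0.06), 1.47 Å for C2-O8 (0.90).

How high is the barrier? The calculation gives a 41.7 kcal/mol barrier at B3LYP-D3(BJ)/def2-SVP in the gas phase, in electronic energy, above the minimum at the reactant end of the path, and beside it stands a 43.7 kcal/mol barrier at ωB97M-V/def2-TZVP//B3LYP-D3(BJ)/def2-SVP in the gas phase, in electronic energy, above the minimum at the reactant end of the path.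

Where does the transition state lie? 49% of the stretch of the path in which the bonds change lies before the transition state.

Is the transition state early or late? Early or late is judged here by the bond orders: on average the two forming and breaking bonds have come 54% of their way at the transition state (early under 40%, late over 60%), which makes it central; the place on the way, in per cent of the stretch, is a second measure. The path runs in one stage.

I return to C2 and look at C2-S3 and C2-O8 once again. The point at 50% of the stretch of the path in which the bonds change has an electronic energy at B3LYP-D3(BJ)/def2-SVP in the gas phase of 41.7 kcal/mol above the minimum at the reactant end of the path, with 2.29 Å for C2-S3 (bond order 0.55), 1.89 Å for C2-O8 (0.40).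

The point at 50% of that stretch is not the path's end: its energy stands 51.6 kcal/mol above the minimum at the product end of the path. In the calculation, the step has a reaction energy of -9.9 kcal/mol at B3LYP-D3(BJ)/def2-SVP in the gas phase, in electronic energy, between the minima at the two ends of the path.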